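Start with what you can read off the drawing: `COC(OC)[C:1]1=[C:2](OC)[CH2:3][S:7](=O)(=O)[CH2:8]1>>COC(OC)[C:1]([C:2](OC)=[CH2:3])=[CH2:8].O=[S:7]=O`. What sits on the reacting atoms? C1 carries a dimethoxymethyl group, a carbon with two methoxy groups and one hydrogen, and C2 carries one methoxy group. C1 and C2 are joined by the only carbon-carbon double bond of the ring. Beside them stand two methylene carbons, C8 bonded to C1 and C3 bonded to C2, and each of these has two hydrogens. Between those methylene carbons lies S7, the sulfur with its two doubly bonded oxygens. Count round the ring and you get five atoms: C1, C2, C3, S7, C8. Are the two halves of the ring the same? No: the dimethoxymethyl group stands on the C8 side and the methoxy group on the C3 side.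

Now, what does the right-hand side ask of these atoms? S7 leaves as sulfur dioxide and keeps both its oxygens, so both of its bonds to carbon must go: C8-S7 breaks and C3-S7 breaks. And what becomes of the carbons left behind? They form a chain of four, C8, C1, C2, C3, and this chain is a diene. C8-C1 rises to a double bond, C2-C3 rises to a double bond, and C1-C2 drops to a single bond. Does any new pair of atoms get joined? No: these four carbons were already linked in this sequence in the ring, and the sulfur only gives up its two carbon partners. The dimethoxymethyl group stays on C1 and the methoxy group stays on C2, so both end up on the inner carbons of the diene, while C8 and C3 become its two methylene ends. How high, then, is the pass from the ring to the diene and sulfur dioxide?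

No structure was relaxed in a solvent: each number there rests on single points at the gas-phase geometries and is set against the gas phase; energies are electronic, at B3LYP-D3(BJ)/def2-SVP, the barrier counted from the minimum at the reactant end of the path; 0.5 kcal/mol or less counts as about the same. For the loss of S7 with its two oxygens, the calculation gives a barrier of 17.4 kcal/mol in the gas phase. The conductor-like model raises the barrier by 0.4 kcal/mol in acetonitrile and raises it by 0.3 kcal/mol in toluene: both count as about the same as in the gas phase. SMD raises the barrier by 0.6 kcal/mol in acetonitrile and raises it by 0.5 kcal/mol in toluene: the second counts as about the same as in the gas phase. Which of the two continuum models is used, the conductor-like one or SMD, moves the barrier by no more than 0.5 kcal/mol for either solvent. Charges are IAO charges. The labelled atoms are the ring atoms as drawn, C1, C2, C3, C8 and S7: C8-S7 and C3-S7 break, C8-C1 and C2-C3 rise to double bonds, and C1-C2 drops to a single bond. Signs aside, the labelled atoms bear 0.55 e less charge at the transition state than at the reactant end of the path. Take 100 steps computed alike whose labelled atoms bear over 0.10 e less charge, signs aside, at the transition state: acetonitrile in the conductor-like model lowers the barrier in 31 of them, leaves it about the same in 35 and raises it in 34; this step is among the 35 with about the same barrier; in SMD acetonitrile raises this step's barrier. On the same geometries the more reliable ωB97M-V/def2-TZVP gives this step a gas-phase barrier of 31.9 kcal/mol.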